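Notes to self on one step. Start at the reactant end of the path, with every bond still as drawn on the left of this: `CC(=O)N(C)c1ccc[c:1]([N:7]=[N+:4]=[N-:9])[n:5]1>>CC(=O)N(C)c1ccc[c:1]2[n:7][n:4][n:9][n:5]12`.

As drawn, from left to right, this step is an azide-tetrazole ring closure.

Read the left side slowly. The ring is a pyridine: six atoms, one of them the nitrogen N5. C1 is bonded to N5 and carries the azide, a chain of three nitrogens. N7 is the one on carbon, N4 is the middle one with the formal positive charge, and N9 is the terminal one with the formal negative charge. The other ring carbon next to N5 carries an amide nitrogen, and that nitrogen bears a methyl group and an acetyl group.

Now the right side. It holds a five-membered ring of one carbon and four nitrogens, fused to the six-membered ring. Nothing breaks as drawn, and one new bond closes the ring: N5-N9 forms. The amide group is drawn the same on both sides, so the atoms to keep in view are those of the azide chain, along with C1 and N5.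

Bond orders are Wiberg bond orders in the IAO basis. Over the step, the computed order of C1-N7 goes up and that of N4-N9 goes down.

That leaves these questions for the notes. How high is the barrier? Where on the path does the transition state lie? How many stages does the path have? And how do the two ends of the path compare in energy?

One convention to fix for all the energies: the level is B3LYP-D3(BJ)/def2-SVP in the gas phase and the energies are given in electronic energy, unless something else is named; a barrier is counted from the minimum at the reactant end of the path.

On the climb, the things to look at are the gap between the ring nitrogen and the terminal azide nitrogen, and the energy: at 26% of the stretch of the path in which the bonds change the electronic energy at B3LYP-D3(BJ)/def2-SVP in the gas phase is 20.0 kcal/mol above the minimum at the reactant end of the path, with N5-N9 at 2.20 Å (bond order 0.22).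

Next, look for the top of the path. In the calculation, the transition state lies at 53% of the stretch of the path in which the bonds change. Judged by how far the bond changes have come, the transition state is central.

Now for the height of that saddle point. The calculation puts it at a 22.8 kcal/mol barrier in electronic energy above the minimum at the reactant end of the path at B3LYP-D3(BJ)/def2-SVP in the gas phase. Right beside it goes a 21.3 kcal/mol barrier in electronic energy above the minimum at the reactant end of the path at ωB97M-V/def2-TZVP//B3LYP-D3(BJ)/def2-SVP in the gas phase.

On the number of stages, the path has a single stage.

At what point of the stretch is the new ring bond midway through its change? N5-N9 is half changed at 60% of the stretch of the path in which the bonds change.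

Now the same pair of atoms again, for both distance and bond order: at 95% of the stretch of the path in which the bonds change the electronic energy at B3LYP-D3(BJ)/def2-SVP in the gas phase is 12.3 kcal/mol above the minimum at the reactant end of the path, with N5-N9 at 1.46 Å (bond order 1.06).

The point at 95% of that stretch is not the path's end: its energy stands 5.5 kcal/mol above the minimum at the product end of the path. The step as a whole has a reaction energy in electronic energy between the minima at the two ends of the path at B3LYP-D3(BJ)/def2-SVP in the gas phase that comes to 6.8 kcal/mol.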